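How far along its path does the saddle point of this step lie, and does this step go with the others of its class?

Take the reactant end of the path, before any bond has started to change, and read the step from its drawing: `C/[N:5]=[C:1](\C)[O:3][c:4]1ccc(C2CC2)cc1>>C[N:5]([C:1](C)=[O:3])[c:4]1ccc(C2CC2)cc1`.

The step drawn here, read from left to right, is a Chapman rearrangement.

On the left stands `C/[N:5]=[C:1](\C)[O:3][c:4]1ccc(C2CC2)cc1`, an aryl imidate. Walk along its atoms one at a time. A methyl group sits on N5, and N5 is joined by a double bond to C1. C1 carries another methyl group and a single bond to O3. O3 is joined in turn to C4, a carbon of a benzene ring. That ring has six carbons. The two ring carbons next to C4 each carry a hydrogen, and the ring carbon opposite C4 bears a cyclopropyl group, a ring of three carbons. So the four reacting atoms make a chain, C4, O3, C1, N5, and at this end of the path C4 and N5 share no bond.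

On the right stands `C[C:1](=[O:3])[N:5](C)[c:4]1ccc(C2CC2)cc1`, an amide. N5 now holds three carbons: its methyl group, C1 and C4. C1 keeps its methyl group and is joined by a double bond to O3, which has become a carbonyl oxygen. The benzene ring has passed from O3 to N5, still attached through C4.

Now go through the changes one bond at a time. C4-N5 forms as a new bond. C4-O3 breaks. O3-C1 rises to a double bond. C1-N5 drops to a single bond. One bond therefore forms and one breaks, while the other two remain in place and change their order. The methyl groups on C1 and N5 and the cyclopropyl group stand on the same atoms on both sides of the arrow.

Where, then, does the saddle point stand between these two structures, and where does that place this step among the steps of its class?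

Energies are electronic, at B3LYP-D3(BJ)/def2-SVP in the gas phase, counted from the minimum at the reactant end of the path; how far a bond has come means the share made of its change in Wiberg bond order between the path's two ends. 41.7 kcal/mol up to the saddle point, -19.0 kcal/mol from end to end of the path. The saddle point has C4-N5 at 1.84 Å (bond order 0.51) and C4-O3 at 1.72 Å (bond order 0.56). 46%: so far, on the mean, the two forming and breaking bonds have come at the saddle point; over 111 steps of the class, computed alike, the median is 46%, and the middle eight tenths run from 45% to 47%: this step lies at that median. Cut in two at their median reaction energy, -18.7 kcal/mol, these steps stand so: the more downhill half has its saddle points at a median of 46%, the other half at 46%: within a point of each other: in this class the two halves do not part; this step is of the more downhill half. Three classes, computed alike and ordered by their median reaction energies, each with that median and, behind it, the median of how far the bonds have come at its saddle points: 208 steps of the kind a retro-Diels-Alder loss of dinitrogen from the bicyclic adduct of an azine and an alkene: -35.3 kcal/mol, 39%; this step's own class, 111 steps: -18.7 kcal/mol, 46%; 294 steps of the kind a loss of carbon monoxide from a furan-2,3-dione to an alpha-oxoketene: +19.0 kcal/mol, 68%. In this step's class the bonds have come within one point of the class's median in eight of ten or more of the steps: so much to allow for on a next step of the class.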